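`CC[C:9]([CH:1]=[CH2:4])=[CH2:7].NC(=O)[CH:8]=[CH2:6]`

Both dienes carry one group on C9, an inner carbon of the four-carbon chain C4, C1, C9, C7: an ethyl group in `[CH2:4]=[CH:1][C:9](=[CH2:7])CC` and a bromine atom in `[CH2:4]=[CH:1][C:9](=[CH2:7])Br`. The partner in both reactions is `[CH2:6]=[CH:8]C(N)=O`, with its amide group on C8 and only hydrogens on C6. Two bonds form, C4-C8 and C7-C6, and they close a ring of six atoms. C1-C9 rises to a double bond, while C4-C1, C9-C7 and C8-C6 each drops to a single bond. The varied group sits on C9, an atom that gains no new bond to the partner, and C9 stands next to C7, which does gain one. The transition state of each member is exo, with the amide carbonyl group s-cis to the C8-C6 double bond, and its reacting atoms form a ring of six atoms.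

The forecaster reasoned that positive character would build up across the diene fragment and that C9 could carry it. It reasoned that the ethyl group would stabilise that character as a weak donor. The forecaster thought that ethyl would also narrow the gap between the filled frontier orbital of the diene and the empty orbital of the amide partner. The forecaster argued that bromine would pull electron density out of the diene and that its lone pairs would give back only a little. The forecaster judged that the comparison would reduce to the push of ethyl against the pull of bromine. The forecaster concluded that the ethyl member would have the lower barrier, and it guessed a figure for the gap.

Energies are given in electronic energy at ωB97M-V/def2-TZVP//B3LYP-D3(BJ)/def2-SVP in the gas phase, unless something else is named, and a barrier is counted from the separated molecules. The blind forecast that the ethyl member would have the lower barrier does not hold: the barrier in electronic energy above the separated molecules at ωB97M-V/def2-TZVP//B3LYP-D3(BJ)/def2-SVP in the gas phase for the ethyl member, 17.3 kcal/mol, is higher than that for the bromo member, 16.1 kcal/mol. On the size of the gap, the blind forecast of 1.5 kcal/mol for the gap by which the ethyl member would lie below the other, both barriers taken in electronic energy above the separated molecules at ωB97M-V/def2-TZVP//B3LYP-D3(BJ)/def2-SVP in the gas phase, came out 2.7 kcal/mol too large. The barrier in electronic energy above the separated molecules at ωB97M-V/def2-TZVP//B3LYP-D3(BJ)/def2-SVP in the gas phase of the bromo member lies 1.2 kcal/mol below that of the ethyl member.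

Now the two forming bonds at each transition state. C7 is bonded directly to C9. The bond to ask about then is C7-C6, and C4-C8 stands at the other end of the diene. C4-C8 at the transition state of the ethyl member, 2.45 Å, is longer than C7-C6, 2.11 Å, and C4-C8 at the transition state of the bromo member, 2.45 Å, is longer than C7-C6, 2.10 Å. How far each bond has come needs a measure: the bond orders are of Wiberg's kind, in the IAO basis, at B3LYP-D3(BJ)/def2-SVP. Set side by side, the two members are about the same in the C4-C8 distance, the C7-C6 distance, the share of its change in bond order that C4-C8 has made and the share of its change in bond order that C7-C6 has made, all at the transition state. At the transition state of the bromo member, C7-C6 is further along than C4-C8. On the path as a whole, the transition state is early in both members.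

At the end of the step the ring is closed, with C1-C9 as its double bond. The reaction energy in electronic energy between the separate, relaxed molecules of the two sides at ωB97M-V/def2-TZVP//B3LYP-D3(BJ)/def2-SVP in the gas phase for the ethyl member, -47.7 kcal/mol, and that for the bromo member, -48.6 kcal/mol, are about the same. Finally, the barrier in electronic energy above the separated molecules at B3LYP-D3(BJ)/def2-SVP in the gas phase for the bromo member, 9.6 kcal/mol, is lower than that for the ethyl member, 10.7 kcal/mol.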